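I start with what the forecaster had in front of it. It saw the structures, the bonds that change, the level, the medium and the questions asked. It saw no number of the calculation. I take the same seat and read the drawing.

The step as drawn is `COCc1cc[c:3]([O:2]/[C:4](C(F)(F)F)=[N:6]/C)cc1>>COCc1cc[c:3]([N:6](C)[C:4](C(F)(F)F)=[O:2])cc1`.

The step drawn here, read from left to right, is a Chapman rearrangement.

The left side comes first. C3 is a carbon of the benzene ring and carries O2. O2 is joined to C4. C4 bears the trifluoromethyl group and is double-bonded to N6. N6 carries a methyl group. The methoxymethyl group sits on the ring, para to C3. Now the right side. C3 carries N6. N6 keeps its methyl group and stays joined to C4. C4 is double-bonded to O2. So C3-N6 forms and C3-O2 breaks. O2-C4 rises to a double bond. C4-N6 drops to a single bond.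

What did the forecaster make of this? The forecaster pictured C3 sitting between O2 and N6 at the saddle point. The forecaster judged that the methoxymethyl group would be roughly neutral and would give the ring little help. It reasoned that the trifluoromethyl group would draw electron density from N6 and from O2 alike, and that these effects would largely offset. The forecaster expected the chief cost to lie in the cyclic arrangement at C3 and in the disturbance of the ring. The forecaster concluded that these costs would set the barrier.

Then the geometry. The forecaster reasoned that C3 would stand roughly midway between O2 and N6. It expected both partial bonds to be long. The forecaster reasoned that bonds to oxygen would be shorter than bonds to nitrogen, so C3-O2 should be a little shorter than C3-N6. It assumed that forming and breaking would be about equally advanced, so the transition state should be central.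

I stop there and turn to the calculation. Energies come next, and I fix their convention: barriers are counted from the reactant at its lowest located minimum; unless something else is named they are given in free energy (low modes after Grimme, 1 M), in the gas phase, at ωB97M-V/def2-TZVP//B3LYP-D3(BJ)/def2-SVP. Between the two ends of the step the calculation places a reaction energy in free energy (low modes after Grimme, 1 M) between the separate, relaxed molecules of the two sides at ωB97M-V/def2-TZVP//B3LYP-D3(BJ)/def2-SVP in the gas phase that comes to -20.8 kcal/mol.

Now the climb itself. On the geometries optimised at B3LYP-D3(BJ)/def2-SVP, the saddle point's and those of the minima on both sides, the barrier in free energy (low modes after Grimme, 1 M) above the reactant at its lowest located minimum in the gas phase comes to 42.3 kcal/mol at B3LYP-D3(BJ)/def2-SVP, 41.6 kcal/mol at B3LYP-D3(BJ)/6-31G(d), 42.4 kcal/mol at ωB97X-D/6-311+G(d,p), 44.4 kcal/mol at ωB97X-D/def2-SVP and 42.3 kcal/mol at ωB97M-V/def2-TZVP. The blind forecast of 40.0 kcal/mol for the barrier in free energy (low modes after Grimme, 1 M) above the reactant at its lowest located minimum at ωB97M-V/def2-TZVP//B3LYP-D3(BJ)/def2-SVP in the gas phase lies 2.3 kcal/mol under the calculated value.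

I go to the new bond. The path ends with C3-N6 measuring 1.44 Å at the product end of the path. The saddle point has C3-N6 measuring 1.93 Å at the transition state. The forecast of 1.96 Å for C3-N6 is 0.03 Å longer than the calculated value and counts as a hit.

Now the bond that breaks. The path opens with C3-O2 measuring 1.39 Å at the reactant end of the path. The optimised saddle point has C3-O2 measuring 1.81 Å at the transition state. The forecast of 1.90 Å for C3-O2 is 0.09 Å longer than the calculated value and counts as a hit.

How far have the bonds come? The charges are IAO charges and the bond orders are of Wiberg's kind, in the IAO basis, at B3LYP-D3(BJ)/def2-SVP. At the saddle point I read a C3-N6 bond order of 0.45 at the transition state and a C3-O2 bond order of 0.49. The two bonds at C4 show an O2-C4 bond order of 1.32 and a C4-N6 bond order of 1.58.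

I check the charges atom by atom. The calculation has O2 with a charge of -0.30 e at the reactant end of the path, and then O2 with a charge of -0.39 e at the transition state. For the nitrogen it has N6 with a charge of -0.30 e at the reactant end of the path, and then N6 with a charge of -0.24 e at the transition state. For the ring carbon it has C3 with a charge of 0.19 e at the reactant end of the path, and then C3 with a charge of 0.23 e at the transition state.

Back to the bond orders, now as progress. C3-N6 stands at 46% of its change in bond order, and C3-O2 stands at 49% of its change in bond order. The two forming and breaking bonds have made 47% of their change in bond order on average. At the transition state, C3-O2 and C3-N6 are about equally far along. Along the path the bonds change in one stage.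

On the place of the saddle point along the path, the blind forecast that the transition state would be central holds: the saddle point is central.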